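Which bonds have to be made and broken between the labelled atoms in `C/[N:5]=[N+:1](\C)[N-:7]C(=O)C(F)(F)F.COC[CH:2]=[CH2:6]>>COC[C@H:2]1[N:7](C(=O)C(F)(F)F)[N:1](C)[N:5](C)[CH2:6]1`?

As drawn, from left to right, this step is a 1,3-dipolar cycloaddition of an azimine to an alkene.

Two bonds form, N5-C6 and N7-C2, and no bond breaks as drawn. The azimine is a chain of three nitrogens. N5, at one end, carries a methyl group and is drawn double to the middle atom, N1. N1 carries a second methyl group and the formal positive charge. N7, at the other end, is joined to N1 by a single bond, carries the formal negative charge and bears a trifluoroacetyl group through its carbonyl carbon. The alkene has a methylene end, C6, and a second carbon, C2, which carries one hydrogen and the methoxymethyl group. The pairing puts the acylated nitrogen N7 on the substituted carbon C2 and the methylated nitrogen N5 on the methylene end. N5-N1 drops to a single bond, and C6-C2 drops to a single bond. The drawn product carries no formal charges. Its ring has five atoms, in the sequence C2, N7, N1, N5, C6, with the three nitrogens adjacent. C2 is a stereocentre there, drawn with one defined configuration.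

Every structure stays as optimised in the gas phase; a solvent model changes the energy alone; barriers are told in electronic energy, at B3LYP-D3(BJ)/def2-SVP; barriers are heights above the separated molecules. The barrier of this step is 2.7 kcal/mol in the gas phase, 8.8 kcal/mol in a conductor-like polarizable continuum model of acetonitrile; the shift with the change of medium is +6.1 kcal/mol. With 203 steps of this class counted, eight of ten shifts lie from +1.7 kcal/mol to +6.3 kcal/mol, around a median of +4.1 kcal/mol; this step, itself counted, lies within that span. Where a further step of this class comes in, the estimate of the barrier in the conductor-like model of acetonitrile is the value in the gas phase plus 4.1 kcal/mol, in most cases within 2.4 kcal/mol, the farthest that the span runs from its median; what the margin covers is the shift's spread among the counted steps, not a model's error; the margin of this class is larger than half of its median shift (2.4 kcal/mol against 4.1 kcal/mol): in eight of ten counted steps the barrier shifts the same way, by +1.7 kcal/mol at one end and +6.3 kcal/mol at the other. Carried out on this step, the rule gives 2.7 kcal/mol plus 4.1 kcal/mol, that is 6.8 kcal/mol, while the conductor-like model of acetonitrile gives 8.8 kcal/mol, so that 2.0 kcal/mol lies between the two, inside the margin; had nothing been added, 6.1 kcal/mol would lie between the two.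

How often such an estimate holds was counted on some computed cases of the class; for further cases it may hold less often.

With the geometries unchanged, a better level, ωB97M-V/def2-TZVP, gives this step a gas-phase barrier of 10.4 kcal/mol.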